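What can be read off the drawing before any number is asked for? The reactant `C[C@H:4]1C[C@H:1]2[O:3][C@@H:8]12` is a small fused cage. C4 carries a methyl group and is joined to a methylene carbon and to C8. C1 is joined to that same methylene carbon, to C8 and to O3. O3 bridges C1 and C8, so these three atoms make an epoxide, and C4, the methylene carbon, C1 and C8 make a four-membered carbon ring. The product `C[C@H:4]1C[C@H:1]1[O+:3]=[CH-:8]` keeps the methyl group on C4 and keeps O3 on C1. Three bonds are redrawn. C4-C1 forms and closes a cyclopropane with the methylene carbon. C4-C8 breaks. C1-C8 breaks. C8 is left attached to O3 alone, and the product is drawn with a positive formal charge on O3 and a negative one on C8.

What would one make of this from the structures alone? The forecaster reasoned that C1-C8 would be the easiest bond to stretch, since it belongs to both small rings. It expected C1-C8 to give way ahead of the closure of C4-C1, with C8 swinging off C4 only afterwards. The forecaster pictured a path through one transition state that would run in two stages: an opening and then a departure of C8. The forecaster argued that a divalent carbon would be costly to create, so the transition state should lie late. The forecaster thought that the energy stored in the cage would keep the barrier within reach of an ordinary thermal reaction.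

Each of these points needs a number, and the numbers need their conventions. For the energies, the level is B3LYP-D3(BJ)/def2-SVP in the gas phase and the energies are given in electronic energy, unless something else is named; a barrier is counted from the minimum at the reactant end of the path. For the bonds, bond orders are Wiberg bond orders in the IAO basis and charges are IAO charges.

Where do the three carbon-carbon contacts stand at the start of the stretch that matters? In the calculation, 3% into the stretch of the path in which the bonds change, the electronic energy at B3LYP-D3(BJ)/def2-SVP in the gas phase stands at 27.6 kcal/mol above the minimum at the reactant end of the path; C4-C1 is 2.01 Å long (bond order 0.05), C4-C8 is 1.65 Å long (0.90), C1-C8 is 1.56 Å long (0.92).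

The next thing to know is how high the top of the path lies. The computed path shows a barrier of 82.2 kcal/mol in electronic energy above the minimum at the reactant end of the path at B3LYP-D3(BJ)/def2-SVP in the gas phase. A second level on the same geometries yields a barrier of 80.1 kcal/mol in electronic energy above the minimum at the reactant end of the path at ωB97M-V/def2-TZVP//B3LYP-D3(BJ)/def2-SVP in the gas phase. On the height, the blind forecast of 30.0 kcal/mol for the barrier in electronic energy above the minimum at the reactant end of the path at B3LYP-D3(BJ)/def2-SVP in the gas phase came out 52.2 kcal/mol too low.

Where along the stretch does that top lie? The transition state comes at 69% of the stretch of the path in which the bonds change. The blind forecast that the transition state would be late holds: judged by how far the bond changes have come, the transition state is late.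

Do the bonds go one by one? The sceptic asks for the midpoint of each change. For the ring closure, C4-C1 reaches half of its change at 56% of the stretch of the path in which the bonds change. For the two bonds to C8, C4-C8 reaches half of its change at 46% of that stretch, and C1-C8 reaches half of its change at 53% of that stretch. The forecast that C8 would swing off C4 only after C1-C8 gave way does not hold: C4-C8 reaches its midpoint first. The sequence: the blind forecast that C1-C8 would change before C4-C1 along the path stays open: the calculation does not settle it. As to the form of the path, the forecast that the path would run in two stages does not hold: the path has a single stage.

What is left to check is the far end, where C8 hangs on O3 and the cyclopropane stands drawn. There, 98% into the stretch of the path in which the bonds change, the electronic energy at B3LYP-D3(BJ)/def2-SVP in the gas phase stands at 76.8 kcal/mol above the minimum at the reactant end of the path; C4-C1 is 1.57 Å long (bond order 0.88), C4-C8 is 2.59 Å long (0.04), C1-C8 is 2.03 Å long (0.15).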